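What do the two paths have in common? Start with the molecule, labelled for the methylene hydrogen path as `COC[CH2:2][C:6](C)(C)[Se@@:10](C)=[O:4]` and for the methyl hydrogen path as `COCC[C:6](C)([CH3:8])[Se@:10](C)=[O:4]`. Read it with me. C6 carries two methyl groups, the chain with the ether oxygen, and Se10. Se10 in turn is bonded to O4 and to a methyl group of its own. The two drawings are mirror images at Se10, but either enantiomer can take either path. In both paths O4 takes a hydrogen from a carbon next to C6, and C6-Se10 breaks. Both leave you with the same small product, `C[Se]O`. Count the drawn changes on either path: one bond forms and two break.

Where is the fork? It lies in which hydrogen O4 takes. Here is the methylene hydrogen path: `COC[CH2:2][C:6](C)(C)[Se@@:10](C)=[O:4]>>COC[CH:2]=[C:6](C)C.C[Se:10][OH:4]`. H2 comes from C2, the methylene carbon of the chain. H2-O4 forms, H2-C2 breaks, Se10-O4 drops to a single bond, and C2-C6 rises to a double bond, which gives you `COCC=C(C)C`. Now the methyl hydrogen path: `COCC[C:6](C)([CH3:8])[Se@:10](C)=[O:4]>>COCC[C:6](C)=[CH2:8].C[Se:10][OH:4]`. H8 comes from C8, one of the two methyl groups on C6. H8-O4 forms, H8-C8 breaks, Se10-O4 drops to a single bond, and C8-C6 rises to a double bond, giving `C=C(C)CCOC`.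

What is open? How far have the changing bonds come at each transition state? How high is each barrier? And does either path stand apart from the other?

You need a yardstick for the first question, and by bond order is meant the Wiberg bond order in the IAO basis, at B3LYP-D3(BJ)/def2-SVP. Take the methylene hydrogen path and watch H2 on its way from C2 to O4. Here H2-O4 stands at 44% of its change in bond order at the transition state of the methylene hydrogen path, and H2-C2 stands at 46% of its change in bond order. Now do the same for H8 on its way from C8 to O4. H8-O4 stands at 51% of its change in bond order at the transition state of the methyl hydrogen path, and H8-C8 stands at 47% of its change in bond order.

Heights come next. Unless something else is named, an energy here is an electronic energy at ωB97M-V/def2-TZVP on geometries from B3LYP-D3(BJ)/def2-SVP in the gas phase and a barrier is counted from the reactant at its lowest located minimum. How high, then, are the two saddle points? The barrier in electronic energy above the reactant at its lowest located minimum at ωB97M-V/def2-TZVP//B3LYP-D3(BJ)/def2-SVP in the gas phase on the methyl hydrogen path, 24.9 kcal/mol, and that on the methylene hydrogen path, 25.2 kcal/mol, are about the same.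

What do you do with two such barriers? You look at the gap. The barrier in electronic energy above the reactant at its lowest located minimum at ωB97M-V/def2-TZVP//B3LYP-D3(BJ)/def2-SVP in the gas phase of the methylene hydrogen path and that of the methyl hydrogen path lie 0.3 kcal/mol apart, which counts as about the same. And the verdict? The methyl hydrogen path and the methylene hydrogen path lie too close to name a winner.

Now compare the transition states themselves. Where on the path do they stand? The transition state is central in both paths. How do the changing bonds compare across the two paths? The two paths are about the same in the mean share of their change in bond order that the three forming and breaking bonds have made, the share of its change in bond order that C6-Se10 has made and the synchronicity, all at the transition state. Take the moving hydrogen on each path in turn. H8-O4 and H8-C8 are about equally far along at the transition state of the methyl hydrogen path. H2-C2 and H2-O4 are about equally far along at the transition state of the methylene hydrogen path. The carbon-selenium bond of the methylene hydrogen path gets a question of its own: how does it stand against H2-C2? At the transition state of the methylene hydrogen path, C6-Se10 and H2-C2 are about equally far along.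

What about the two ends of each reaction, the starting molecule and the separated products? The reaction energy in electronic energy between the separate, relaxed molecules of the two sides at ωB97M-V/def2-TZVP//B3LYP-D3(BJ)/def2-SVP in the gas phase on the methyl hydrogen path, 3.8 kcal/mol, and that on the methylene hydrogen path, 3.3 kcal/mol, are about the same. One comparison remains, for you to set beside the barriers you have just seen. The barrier in electronic energy above the reactant at its lowest located minimum at B3LYP-D3(BJ)/def2-SVP in the gas phase on the methyl hydrogen path, 17.8 kcal/mol, is higher than that on the methylene hydrogen path, 16.5 kcal/mol.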